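`COC(=O)[N:5]=[N+:9]=[N-:3].CCC/[CH:7]=[CH:1]/C`

The question is what "the barrier" of this step means, and how many numbers can stand for one and the same saddle point.

The ring of five atoms in which the bonds change is N5, N9, N3, C7 and C1 of the reaction `COC(=O)[N:5]=[N+:9]=[N-:3].CCC/[CH:7]=[CH:1]/C>>CCC[C@@H:7]1[N:3]=[N:9][N:5](C(=O)OC)[C@H:1]1C`. The step drawn here, read from left to right, is a 1,3-dipolar cycloaddition of an azide to an alkene. N5 carries the ester group, C1 the methyl group and C7 the propyl chain. Two new bonds close the ring: N5-C1 and N3-C7. C1-C7 drops to a single bond, and so does N5-N9. How high does the saddle point stand above the two separate molecules? What happens to that height when the kind of energy is exchanged, when the level of theory is exchanged on the same structures, and when a solvent model takes the place of the bare molecules?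

A barrier needs a convention first. Energies are given in electronic energy at ωB97M-V/def2-TZVP//B3LYP-D3(BJ)/def2-SVP in the gas phase and a barrier is counted from the separated molecules, unless something else is named. Under it the step has a 20.3 kcal/mol barrier in electronic energy above the separated molecules at ωB97M-V/def2-TZVP//B3LYP-D3(BJ)/def2-SVP in the gas phase.

Now the kind of energy, one kind at a time. Zero-point energy is the first term to join the bare electronic energy, and with it the step has a 21.4 kcal/mol barrier in electronic energy with zero-point energy above the separated molecules at ωB97M-V/def2-TZVP//B3LYP-D3(BJ)/def2-SVP in the gas phase. Enthalpy comes next, with a 20.9 kcal/mol barrier in enthalpy above the separated molecules at ωB97M-V/def2-TZVP//B3LYP-D3(BJ)/def2-SVP in the gas phase. The plain harmonic form gives a 33.8 kcal/mol barrier in free energy (harmonic, 1 atm) above the separated molecules at ωB97M-V/def2-TZVP//B3LYP-D3(BJ)/def2-SVP in the gas phase. The treatment of low modes after Grimme places the entropy of each vibration between that of a harmonic oscillator and that of a free rotor, the closer to the rotor the softer the vibration, and it leaves zero-point energy and enthalpy harmonic. That treatment gives a 35.0 kcal/mol barrier in free energy (low modes after Grimme, 1 atm) above the separated molecules at ωB97M-V/def2-TZVP//B3LYP-D3(BJ)/def2-SVP in the gas phase. The next choice is the standard state, and here the step has a 31.9 kcal/mol barrier in free energy (harmonic, 1 M) above the separated molecules at ωB97M-V/def2-TZVP//B3LYP-D3(BJ)/def2-SVP in the gas phase. Both choices combined give a 33.1 kcal/mol barrier in free energy (low modes after Grimme, 1 M) above the separated molecules at ωB97M-V/def2-TZVP//B3LYP-D3(BJ)/def2-SVP in the gas phase. Seen from the level of the geometries, the barrier, counted from the separated molecules, rises by 11.6 kcal/mol when free energy (harmonic, 1 M) takes the place of electronic energy at B3LYP-D3(BJ)/def2-SVP in the gas phase.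

Next the level of theory, with the structures held fixed. One set of structures, the saddle point and the minima on both sides as optimised at B3LYP-D3(BJ)/def2-SVP, gives a barrier in electronic energy above the separated molecules in the gas phase of 13.0 kcal/mol at B3LYP-D3(BJ)/def2-SVP, 16.9 kcal/mol at PBE0-D3(BJ)/def2-TZVP, 17.9 kcal/mol at ωB97X-D/def2-SVP and 20.3 kcal/mol at ωB97M-V/def2-TZVP. Measured against the geometry's own level, in electronic energy in the gas phase, the change from B3LYP-D3(BJ)/def2-SVP to PBE0-D3(BJ)/def2-TZVP//B3LYP-D3(BJ)/def2-SVP raises the barrier, counted from the separated molecules, by 3.9 kcal/mol. The second comparison of this kind runs as follows: in electronic energy in the gas phase, the change from B3LYP-D3(BJ)/def2-SVP to ωB97X-D/def2-SVP//B3LYP-D3(BJ)/def2-SVP raises the barrier, counted from the separated molecules, by 4.9 kcal/mol.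

The medium comes last. Acetonitrile is the first solvent: at B3LYP-D3(BJ)/def2-SVP, in electronic energy, a conductor-like polarizable continuum model of acetonitrile in place of the gas phase moves the barrier, counted from the separated molecules, by 0.6 kcal/mol: the two values count as about the same. A second treatment of that solvent is on hand: at B3LYP-D3(BJ)/def2-SVP, in electronic energy, the SMD (solvation model based on density) continuum model of acetonitrile in place of the gas phase moves the barrier, counted from the separated molecules, by 0.5 kcal/mol: the two values count as about the same. Toluene is the other solvent: at B3LYP-D3(BJ)/def2-SVP, in electronic energy, a conductor-like polarizable continuum model of toluene in place of the gas phase moves the barrier, counted from the separated molecules, by 0.4 kcal/mol: the two values count as about the same. Its second treatment completes the series: at B3LYP-D3(BJ)/def2-SVP, in electronic energy, the SMD (solvation model based on density) continuum model of toluene in place of the gas phase moves the barrier, counted from the separated molecules, by 0.6 kcal/mol: the two values count as about the same.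

Where does the step lead? The product is `CCC[C@@H:7]1[N:3]=[N:9][N:5](C(=O)OC)[C@H:1]1C`, with N5, N9 and N3 in a row in a ring closed by C1 and C7. The step has a reaction energy of -28.9 kcal/mol in electronic energy between the minima at the two ends of the path at ωB97M-V/def2-TZVP//B3LYP-D3(BJ)/def2-SVP in the gas phase. It also has a reaction energy of -24.1 kcal/mol in electronic energy between the minima at the two ends of the path at B3LYP-D3(BJ)/def2-SVP in the gas phase.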